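On seeing `CC[C:1]([CH:4]=[CH2:7])=[CH2:6].CC(=O)/[CH:5]=[CH:2]/Cl>>CC[C:1]1=[CH:4][CH2:7][C@@H:5](C(C)=O)[C@H:2](Cl)[CH2:6]1`, the forecaster thought that the ethyl group on C1 would push electron density toward C6. As drawn, from left to right, this step is a Diels-Alder reaction. Partner A is `[CH2:7]=[CH:4][C:1](=[CH2:6])CC`, which bears C1, C4, C6 and C7, and partner B is `CC(=O)/[CH:5]=[CH:2]/Cl`, which bears C2 and C5.

The drawing settles the connectivity. In partner A, C1 carries the ethyl group and stands between C4 and C6, and C4 is joined to C7. In partner B, C5 carries the acetyl group and C2 carries the chlorine. Two bonds form, C7-C5 and C6-C2, and they close a six-membered ring. C4-C1 rises to a double bond, while C7-C4, C1-C6 and C5-C2 each drop to a single bond.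

The forecaster reasoned that C6 would therefore be the more nucleophilic end of partner A. It reasoned that the carbonyl of the acetyl group would withdraw electron density through the double bond, and that C2 would be left as the most electron-poor site. From such a polarised pair one would expect a noticeably asynchronous transition state. C6-C2 should be clearly the shorter forming bond, since it would join the most nucleophilic carbon to the most electrophilic one. C7-C5 should stay the longer one, since it would form between the less activated ends and next to the acetyl group. The forecaster thought that the chlorine on C2 would keep C6-C2 from becoming extremely short. The barrier should be that of an alkyl-substituted diene meeting a moderately activated enone that carries chlorine, in the gas phase. With both forming bonds still long and partner A only slightly distorted, the transition state should lie early on the path.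

Turning to the calculation, the saddle point carries a single imaginary frequency of 454i cm-1. The path has a single stage. The optimised structure has C6-C2 measuring 2.09 Å at the transition state. The forecast of 2.15 Å for C6-C2 was 0.06 Å too long, which counts as a hit. At the other end of partner A stands C7-C5 measuring 2.47 Å. The forecast of 2.45 Å for C7-C5 was 0.02 Å too short, which counts as a hit. From there the path runs on to C6-C2 measuring 1.53 Å at the product end of the path and C7-C5 measuring 1.56 Å. The motion at the saddle point is shared between the two new bonds: of the stretching of the two forming bonds in the imaginary mode, C6-C2 makes up 68%, and of the stretching of the two forming bonds in the imaginary mode, C7-C5 makes up 32%.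

How far have the bonds come at this point? Bond orders are Wiberg bond orders in the IAO basis and charges are IAO charges, at B3LYP-D3(BJ)/def2-SVP. The new bonds appear as C6-C2 with a bond order of 0.44 at the transition state and C7-C5 with a bond order of 0.26. Within partner A the structure has C4-C1 with a bond order of 1.32, C7-C4 with a bond order of 1.59 and C1-C6 with a bond order of 1.43. Partner B contributes C5-C2 with a bond order of 1.42. In terms of progress, C6-C2 has made 44% of its change in bond order, and C7-C5 has made 27% of its change in bond order. The two forming bonds have made 35% of their change in bond order on average, and the pair shows a synchronicity of 0.76 at the transition state. The blind forecast that the transition state would be early holds: the transition state is early. Between the partners, partner A has given up 0.15 e of charge at the transition state, and partner B has taken up 0.15 e of charge at the transition state.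

The energies come next. Unless something else is named, an energy here is an enthalpy at ωB97M-V/def2-TZVP on geometries from B3LYP-D3(BJ)/def2-SVP in the gas phase and a barrier is counted from the separated molecules. Partner A brings the HOMO of partner A at -6.4 eV at B3LYP-D3(BJ)/def2-SVP and the LUMO of partner A at -0.8 eV at B3LYP-D3(BJ)/def2-SVP. Partner B brings the HOMO of partner B at -7.1 eV at B3LYP-D3(BJ)/def2-SVP and the LUMO of partner B at -1.9 eV at B3LYP-D3(BJ)/def2-SVP. Which pairing of these orbitals lies closest? The gap from the HOMO of partner B to the LUMO of partner A at B3LYP-D3(BJ)/def2-SVP, 6.3 eV, is larger than the gap from the HOMO of partner A to the LUMO of partner B at B3LYP-D3(BJ)/def2-SVP, 4.5 eV. Reaching the saddle point takes 17.7 kcal/mol of electronic energy to distort partner A into its transition-state shape at B3LYP-D3(BJ)/def2-SVP in the gas phase. Partner B needs 12.6 kcal/mol of electronic energy to distort partner B into its transition-state shape at B3LYP-D3(BJ)/def2-SVP in the gas phase. Against these stands an electronic interaction energy of -20.5 kcal/mol between the two distorted partners at the transition state at B3LYP-D3(BJ)/def2-SVP in the gas phase. Does a surrounding medium move the barrier? Going from the gas phase to the SMD (solvation model based on density) continuum model of acetonitrile at B3LYP-D3(BJ)/def2-SVP, in electronic energy, moves the barrier, counted from the separated molecules, by 0.5 kcal/mol: the two values count as about the same. For the step as a whole the calculation gives a reaction energy of -45.4 kcal/mol in enthalpy between the separate, relaxed molecules of the two sides at ωB97M-V/def2-TZVP//B3LYP-D3(BJ)/def2-SVP in the gas phase. The height of the climb remains. Keeping the structures of the saddle point and of the minima on both sides as B3LYP-D3(BJ)/def2-SVP gave them, the barrier in enthalpy above the separated molecules in the gas phase is 10.7 kcal/mol at B3LYP-D3(BJ)/def2-SVP, 20.9 kcal/mol at B3LYP/6-31G(d), 14.6 kcal/mol at M06-2X/6-311+G(d,p), 12.1 kcal/mol at PBE0-D3(BJ)/def2-TZVP and 17.7 kcal/mol at ωB97M-V/def2-TZVP. The blind forecast of 19.5 kcal/mol for the barrier in enthalpy above the separated molecules at ωB97M-V/def2-TZVP//B3LYP-D3(BJ)/def2-SVP in the gas phase was 1.8 kcal/mol too high, which counts as a hit.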